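A synthetic chemist starts with the drawing, `C/[CH:6]=[CH:1]/[CH2:3][O:9]/[CH:4]=[CH:8]\c1ccc(Cl)cc1>>C[C@H:6]([CH:1]=[CH2:3])[C@H:8](c1ccc(Cl)cc1)[CH:4]=[O:9]`. A methyl group sits on C6, one end of the C1-C6 double bond, and a chlorophenyl ring sits on C8, one end of the double bond between C8 and C4. O9 links C3 to C4, and C3 stands next to C1.

As drawn, from left to right, this step is a Claisen-type [3,3]-sigmatropic rearrangement of an allyl vinyl or allyl aryl ether, sulfide or amine.

C8-C6 forms and O9-C3 breaks. In the same step, C4-O9 rises to a double bond, C3-C1 rises to a double bond, C8-C4 drops to a single bond and C1-C6 drops to a single bond. The product has C4 as an aldehyde carbon, and a vinyl group made of C1 and C3 sits on C6.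

The saddle point and the minima on both sides were optimised at B3LYP-D3(BJ)/def2-SVP; every other level here is a single point on those structures. At the saddle point the reacting atoms form a ring of six atoms, in a boat shape.

How high is the barrier, what separates reactant from product, and how far do those numbers differ from level to level?

Unless something else is named, an energy here is an electronic energy at B3LYP-D3(BJ)/def2-SVP in the gas phase and a barrier is counted from the reactant at its lowest located minimum. For this step the calculation arrives at a barrier that comes to 26.7 kcal/mol above the reactant at its lowest located minimum, in electronic energy at B3LYP-D3(BJ)/def2-SVP in the gas phase. Beside it stands a reaction energy that comes to -10.4 kcal/mol between the reactant and the product, each at its lowest located minimum, in electronic energy at B3LYP-D3(BJ)/def2-SVP in the gas phase.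

Now take the dispersion term away and keep the basis set, which leaves B3LYP/def2-SVP. The step then has a barrier that comes to 32.6 kcal/mol above the reactant at its lowest located minimum, in electronic energy at B3LYP/def2-SVP//B3LYP-D3(BJ)/def2-SVP in the gas phase. With it comes a reaction energy that comes to -5.5 kcal/mol between the reactant and the product, each at its lowest located minimum, in electronic energy at B3LYP/def2-SVP//B3LYP-D3(BJ)/def2-SVP in the gas phase. At B3LYP-D3(BJ)/def2-SVP, in electronic energy, the D3(BJ) dispersion term lowers the barrier, counted from the reactant at its lowest located minimum, by 5.9 kcal/mol.

The basis set is next, with the dispersion term back in place. Here the step has a barrier that comes to 24.9 kcal/mol above the reactant at its lowest located minimum, in electronic energy at B3LYP-D3(BJ)/6-31G(d)//B3LYP-D3(BJ)/def2-SVP in the gas phase. The two ends of the step are separated by a reaction energy that comes to -11.5 kcal/mol between the reactant and the product, each at its lowest located minimum, in electronic energy at B3LYP-D3(BJ)/6-31G(d)//B3LYP-D3(BJ)/def2-SVP in the gas phase. In electronic energy in the gas phase, the change from B3LYP-D3(BJ)/def2-SVP to B3LYP-D3(BJ)/6-31G(d)//B3LYP-D3(BJ)/def2-SVP lowers the barrier, counted from the reactant at its lowest located minimum, by 1.8 kcal/mol.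

Remove the dispersion term from that basis set as well, and the calculation has a barrier that comes to 30.8 kcal/mol above the reactant at its lowest located minimum, in electronic energy at B3LYP/6-31G(d)//B3LYP-D3(BJ)/def2-SVP in the gas phase. Its counterpart for the two ends is a reaction energy that comes to -6.5 kcal/mol between the reactant and the product, each at its lowest located minimum, in electronic energy at B3LYP/6-31G(d)//B3LYP-D3(BJ)/def2-SVP in the gas phase. In electronic energy in the gas phase, the change from B3LYP-D3(BJ)/def2-SVP to B3LYP/6-31G(d)//B3LYP-D3(BJ)/def2-SVP raises the barrier, counted from the reactant at its lowest located minimum, by 4.1 kcal/mol.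

Two levels remain, each with a functional and a basis set of its own. The first of them brings a barrier that comes to 30.0 kcal/mol above the reactant at its lowest located minimum, in electronic energy at PBE0-D3(BJ)/def2-TZVP//B3LYP-D3(BJ)/def2-SVP in the gas phase. Alongside it stands a reaction energy that comes to -11.2 kcal/mol between the reactant and the product, each at its lowest located minimum, in electronic energy at PBE0-D3(BJ)/def2-TZVP//B3LYP-D3(BJ)/def2-SVP in the gas phase. In electronic energy in the gas phase, the change from B3LYP-D3(BJ)/def2-SVP to PBE0-D3(BJ)/def2-TZVP//B3LYP-D3(BJ)/def2-SVP raises the barrier, counted from the reactant at its lowest located minimum, by 3.3 kcal/mol.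

The last one brings a barrier that comes to 31.8 kcal/mol above the reactant at its lowest located minimum, in electronic energy at ωB97X-D/6-311+G(d,p)//B3LYP-D3(BJ)/def2-SVP in the gas phase. For the two ends it has a reaction energy that comes to -15.6 kcal/mol between the reactant and the product, each at its lowest located minimum, in electronic energy at ωB97X-D/6-311+G(d,p)//B3LYP-D3(BJ)/def2-SVP in the gas phase. In electronic energy in the gas phase, the change from B3LYP-D3(BJ)/def2-SVP to ωB97X-D/6-311+G(d,p)//B3LYP-D3(BJ)/def2-SVP raises the barrier, counted from the reactant at its lowest located minimum, by 5.1 kcal/mol.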